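What could be seen beforehand, and what could not? A forecaster had the structures, the bonds that change, the level and the medium, and it had no number from the calculation. The reaction as drawn is `NN/[C:3](=[CH:1]/N)[NH2:6].N[CH:5]=[CH2:4]>>[H]/[N:6]=[C:3](/NN)[CH:1](N)[CH:5](N)[CH3:4]`. Here partner A is `N/[CH:1]=[C:3](\[NH2:6])NN`, which bears C1, C3, N6 and H6, and partner B is `[CH2:4]=[CH:5]N`, which bears C4 and C5.

In partner A, C3 carries the hydrazinyl group and N6, and it is double-bonded to C1, which carries an amino group. In partner B, C5 carries an amino group and is double-bonded to the methylene end C4. Bonds C4-H6 and C1-C5 form, and N6-H6 breaks. C3-N6 rises to a double bond, while C1-C3 and C5-C4 each drop to a single bond. H6, N6, C3, C1, C5 and C4 form a ring of six atoms at the transition state. Three things have to be known: how high the top of the path stands, where H6 stands there, and how far the bonds have come.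

The forecaster reasoned that the alkene of partner B should be a poor acceptor, so that the new carbon-carbon bond would gain little from charge transfer. It thought that N6-H6 would be fairly strong and, mistakenly, that H6 would be delivered to an unactivated carbon, when C4 is in fact the nucleophilic end of an enamine. It judged that the nitrogen lone pairs of partner A should help as H6 left, and that the new carbon-nitrogen double bond should help as well. The forecaster concluded that this help should be limited, and that the step should be unfavourable for a fast process. The forecaster pictured H6 midway in flight, with N6-H6 stretched and C4-H6 still elongated. The forecaster assumed that the step should release a moderate amount of energy, since a carbon-carbon bond and a carbon-nitrogen double bond would replace two pi bonds and N6-H6. It concluded that the transition state should sit centrally.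

Any height needs a convention first: what follows is electronic energy at M06-2X/def2-TZVP on geometries from B3LYP-D3(BJ)/def2-SVP in the gas phase wherever nothing else is named, with each barrier counted from the separated molecules. How is the climb built up from its parts? In the calculation, the 53.4 kcal/mol of electronic energy to distort partner A, the 10.5 kcal/mol of electronic energy to distort partner B and the electronic interaction energy of -44.8 kcal/mol between them add up to the barrier of 19.1 kcal/mol in electronic energy above the separated molecules at B3LYP-D3(BJ)/def2-SVP in the gas phase. How much does the height depend on the method?

With the saddle point and the minima on both sides kept as optimised at B3LYP-D3(BJ)/def2-SVP, the barrier in electronic energy above the separated molecules in the gas phase comes to 19.1 kcal/mol at B3LYP-D3(BJ)/def2-SVP, 30.6 kcal/mol at ωB97M-V/def2-TZVP and 29.9 kcal/mol at M06-2X/def2-TZVP. The blind forecast of 31.0 kcal/mol for the barrier in electronic energy above the separated molecules at M06-2X/def2-TZVP//B3LYP-D3(BJ)/def2-SVP in the gas phase came out 1.1 kcal/mol too high, which counts as a hit.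

Where, then, is the migrating hydrogen at the top? The path starts from an N6-H6 distance of 1.02 Å at the reactant end of the path, and the optimised saddle point has an N6-H6 distance of 1.47 Å at the transition state. The forecast of 1.28 Å for N6-H6 came out 0.19 Å too short. On the carbon side, the computed product has a C4-H6 distance of 1.10 Å at the product end of the path, while the saddle point has a C4-H6 distance of 1.29 Å at the transition state. The forecast of 1.45 Å for C4-H6 came out 0.16 Å too long. And what of the new carbon-carbon bond? The saddle point has a C1-C5 distance of 2.76 Å, and the computed product has a C1-C5 distance of 1.56 Å at the product end of the path.

Which motion carries the system over the top? The saddle point has a single imaginary frequency of 901i cm-1. In that motion, N6-H6 makes up 55% of the stretching of the three forming and breaking bonds in the imaginary mode, C4-H6 makes up 45% of the stretching of the three forming and breaking bonds in the imaginary mode and C1-C5 makes up 1% of the stretching of the three forming and breaking bonds in the imaginary mode.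

Turning to the electrons, the charges are IAO charges and the bond orders are of Wiberg's kind, in the IAO basis, at B3LYP-D3(BJ)/def2-SVP. What do the frontier orbitals look like across the pair? The gap from the HOMO of partner B to the LUMO of partner A at B3LYP-D3(BJ)/def2-SVP, 6.5 eV, is larger than the gap from the HOMO of partner A to the LUMO of partner B at B3LYP-D3(BJ)/def2-SVP, 5.8 eV. How much charge has crossed between the partners at the top? Partner B has given up 0.11 e of charge at the transition state, and partner A has taken up 0.11 e of charge at the transition state. What happens on the migrating hydrogen itself? H6 carries a charge of 0.25 e on H6 at the reactant end of the path and a charge of 0.19 e on H6 at the transition state. The atom that receives it, C4, carries a charge of -0.43 e on C4 at the reactant end of the path and a charge of -0.44 e on C4 at the transition state.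

How far has each bond come? The saddle point has N6-H6 with a bond order of 0.33, C4-H6 with a bond order of 0.56 and C1-C5 with a bond order of 0.19. The heavy-atom frame of the ring shows C3-N6 with a bond order of 1.31, C1-C3 with a bond order of 1.45 and C5-C4 with a bond order of 1.30. As fractions of the whole change, N6-H6 has covered 62% of the way to its product bond order, C4-H6 has covered 57% of the way to its product bond order and C1-C5 has covered 20% of the way to its product bond order. What of the sequence along the path? Along the path the bonds change in one stage, and along the path N6-H6 and C4-H6 change together. Then there is the carbon-carbon bond: along the path C1-C5 lags behind C4-H6. Over the three bonds, on average the three forming and breaking bonds stand at 46% of their change in bond order at the transition state. On the look of the saddle point, the blind forecast that the transition state would be central holds: the transition state is central.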